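In `N#C[C:4]1=[C:7](C#N)[C@H:3]2[CH2:6][CH2:10][C@@H:8]1[CH:1]=[C:2]2c1ccoc1>>N#C[c:4]1[c:7](C#N)[cH:3][c:2](-c2ccoc2)[cH:1][cH:8]1.[CH2:6]=[CH2:10]`, the bonds that have to break are C3-C6 and C8-C10. As drawn, from left to right, this step is a retro-Diels-Alder loss of an alkene from a bicyclooctadiene to an arene.

The reactant is a bicyclic molecule with C3 and C8 as its bridgeheads, each carrying one hydrogen. Three two-carbon bridges join them. One bridge is C7 and C4, drawn as a double bond, and each of these two carbons bears a cyano group, with C7 bound to C3 and C4 bound to C8. A second bridge is C2 and C1, also drawn as a double bond. C2 is bound to C3 and bears a furan ring, attached through a ring carbon that is not adjacent to the ring oxygen, while C1 is bound to C8 and bears one hydrogen. The third bridge is the saturated pair C6 and C10, two methylene carbons, with C6 on C3 and C10 on C8.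

The product side holds two separate molecules. With C3-C6 and C8-C10 gone, the two methylene carbons leave as ethene, in which C10-C6 rises to a double bond. No pair of atoms is newly joined on the product side. The other molecule is a benzene ring of six carbons, in ring order C3, C7, C4, C8, C1 and C2. Its cyano groups stand on the neighbouring carbons C7 and C4, its furan ring stands on C2, and C3 lies between C7 and C2. The bonds C3-C7, C3-C2, C4-C8 and C8-C1, drawn single in the reactant, are ring bonds of the arene, as are C7-C4 and C1-C2, drawn double in the reactant.

The energies are electronic, in the gas phase; by reaction energy is meant the difference between the separate, relaxed molecules of the two sides; only the level of the energy changes: the geometries are those of B3LYP-D3(BJ)/def2-SVP. For this step the calculation gives a reaction energy of 4.8 kcal/mol at B3LYP-D3(BJ)/def2-SVP and of -1.2 kcal/mol at B3LYP-D3(BJ)/def2-TZVP: the reaction energy shifts by -6.0 kcal/mol; the two levels give the reaction energy opposite signs. Over 149 counted steps of this class, shifts run from -6.6 kcal/mol to -5.8 kcal/mol in eight cases of ten, with a median of -6.1 kcal/mol; this step, one of those counted, lies inside that span. As to a further step of the class, the class's rule gives its reaction energy at B3LYP-D3(BJ)/def2-TZVP as the one at B3LYP-D3(BJ)/def2-SVP less 6.1 kcal/mol; the margin is 0.5 kcal/mol, that span's farthest reach from its median; that margin is on the change of level alone. On this step: 4.8 kcal/mol less 6.1 kcal/mol gives -1.3 kcal/mol; at B3LYP-D3(BJ)/def2-TZVP the calculation gives -1.2 kcal/mol, 0.1 kcal/mol away, inside the margin. B3LYP-D3(BJ)/def2-TZVP puts this step's reaction energy too low: on the same geometries ωB97M-V/def2-TZVP gives +7.3 kcal/mol. In electronic energy the step is therefore uphill, not downhill.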